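Two reactions to keep straight: `C[C@H:5]1[CH2:3][C:4](Oc2ccccc2)=[N:8]1>>C/[CH:5]=[N:8]/[C:4](Oc1ccccc1)=[CH2:3]` and `C[C@@H:5]1[CH2:3][C:4](CC#N)=[N:8]1>>C/[CH:5]=[N:8]/[C:4](CC#N)=[CH2:3]`. The two reactions shown share their class: either one, taken from left to right as drawn, is a four-electron ring opening of a 1-azetine.

Common to both members: the left-hand side is a four-membered ring of one nitrogen and three carbons, with one double bond inside the ring. Going round it, C5 carries a methyl group and is bonded to C3, a methylene carbon; C3 is bonded to C4; C4 is double-bonded to N8; N8 is bonded to C5. The right-hand side of both members has no four-membered ring: it is an open chain running from the methyl group through C5, N8 and C4 to C3, now a terminal methylene. Bond changes, written once for both members: C3-C5 breaks. C3-C4 rises to a double bond, N8-C5 rises to a double bond, and C4-N8 drops to a single bond. The one changed group is the one on C4. In the phenoxy member it is a phenoxy group, attached through its oxygen. In the cyanomethyl member it is a cyanomethyl group, attached through its methylene carbon, which carries the cyano group. C4 is itself an atom whose bonds change, and the group sits directly on it on each side, in both members.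

Reaction energies are ranked with their signs, the more negative being the lower, and not ranked at 1.0 kcal/mol or less apart; gas phase and electronic energy are common to the four reaction energies; reactants and products keep the structures optimised at B3LYP-D3(BJ)/def2-SVP, at whichever level their energy is computed; either member's reaction energy is a difference between the reactant and the product, each at its lowest located minimum: right-hand side less left-hand side.

At M06-2X/def2-TZVP, 0.1 kcal/mol is computed as the reaction energy of the phenoxy member, -5.5 kcal/mol as that of the cyanomethyl member; the cyanomethyl member's reaction energy is the lower of the two, by 5.6 kcal/mol.

The reaction energies at ωB97M-V/def2-TZVP are 1.8 kcal/mol (the phenoxy member) and -3.7 kcal/mol (the cyanomethyl member); the two differ by 5.5 kcal/mol, with the cyanomethyl member the lower.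

Subtracting the phenoxy member's reaction energy from the cyanomethyl member's gives the energy of a formal exchange: the cyanomethyl member's reaction forwards, the phenoxy member's backwards.

The shifts from M06-2X/def2-TZVP to ωB97M-V/def2-TZVP are +1.7 kcal/mol (the phenoxy member) and +1.8 kcal/mol (the cyanomethyl member): the difference goes from -5.6 kcal/mol to -5.5 kcal/mol, a change of 0.1 kcal/mol.

Within the class (399 counted pairs from 336 reactions), the median sizes are 2.1 kcal/mol for the shift of a reaction energy and 0.2 kcal/mol for the change of a difference; in eight pairs out of ten the change stays at 0.6 kcal/mol or less; a lower member can be named at M06-2X/def2-TZVP in 296 pairs: at ωB97M-V/def2-TZVP the same member is lower in 273, the other in none, and the call is too close in 23; this pair is one of the pairs counted for the class.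

On a further pair from this class, take the difference as it stands at M06-2X/def2-TZVP and use that value at ωB97M-V/def2-TZVP: eight pairs out of ten stay within 0.6 kcal/mol; of the 296 ranked pairs the ranking survives in 273; single reaction energies are shifted at least twice as much, 2.1 kcal/mol against 0.2 kcal/mol in the median; what is measured is the change of level, not the error of either level.

The rule, applied to this pair, misses by 0.1 kcal/mol, within the 0.6 kcal/mol allowed; the cyanomethyl member stays the lower member, at M06-2X/def2-TZVP and at ωB97M-V/def2-TZVP.

How often such an estimate holds was counted on some computed cases of the class; for further cases it may hold less often.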